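Start with the groups on the reacting atoms, as the drawing of the step shows them: `C/[N:8]=[C:5](\c1ccccc1)[O:9][c:2]1ccccc1>>C[N:8]([C:5](c1ccccc1)=[O:9])[c:2]1ccccc1`. On the left, N8 carries a methyl group and is joined by a double bond to C5. C5 carries a phenyl group of its own and is also bonded to O9. O9 links C5 to C2, and C2 is a carbon of a second phenyl ring. The left-hand molecule is an imidate, with three groups around its carbon-nitrogen double bond: methyl on nitrogen, and phenyl and phenoxy on carbon. On the right, N8 carries three carbon groups: the methyl group, the ring that holds C2, and C5. C5 keeps its phenyl group and has a double bond to O9. That molecule is a tertiary amide of benzoic acid. The two molecules hold the same atoms, so one molecule rearranges on its own.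

The step drawn here, read from left to right, is a Chapman rearrangement.

Follow the atoms from left to right. The ring carbon C2 starts out bonded to oxygen and ends up bonded to nitrogen, so C2-N8 forms and C2-O9 breaks. The atom on the move is C2, and it carries its ring with it. The other two changes lie in the link between O9 and N8 through C5. O9-C5 rises to a double bond, and C5-N8 drops to a single bond. Seen from the oxygen, O9 goes from two single bonds to one double bond to C5. Seen from the nitrogen, N8 goes from a double bond and a single bond to three single bonds. Four bonds change in this one step, and all four lie among C2, N8, C5 and O9. The methyl group on N8 and the phenyl group on C5 stay in place from left to right.

Energies are electronic, at B3LYP-D3(BJ)/def2-SVP in the gas phase, counted from the minimum at the reactant end of the path; how far a bond has come means the share made of its change in Wiberg bond order between the path's two ends. This step's barrier is 39.3 kcal/mol and its reaction energy -18.1 kcal/mol. The saddle point in numbers: C2-N8 1.82 Å (bond order 0.51) and C2-O9 1.69 Å (bond order 0.58). At the saddle point the two forming and breaking bonds have come 44% of their way on the mean; its class, 111 steps computed alike, has a median of 46%, with eight of ten from 45% to 47%: this step lies at the lower edge of that span, within a point of its end. These steps split at their median reaction energy, -18.7 kcal/mol: the more downhill half has its saddle points at a median of 46%, the other half at 46%: within a point of each other: in this class the two halves do not part; this step is of the less downhill half. Three classes computed alike, in the order of their median reaction energies, each with that median and with the median of how far the bonds have come at its saddle points: 176 steps of the kind an epoxidation of an alkene by a peracid (the Prilezhaev reaction): -53.6 kcal/mol, 27%; this step's own class, 111 steps: -18.7 kcal/mol, 46%; 51 steps of the kind a ring opening of an aziridine to an azomethine ylide: -1.2 kcal/mol, 58%. Within one point of the median of this step's class: there lie eight of ten or more of its steps, and so much a next step of the class has to allow for. At the more reliable ωB97M-V/def2-TZVP the median reaction energy for the ring opening of an aziridine to an azomethine ylide would be about +7 kcal/mol in place of -1.2 kcal/mol, so over half of the steps counted for it are uphill, not downhill.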